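Note to self: start at the reactant end of the path, with every bond still as drawn. Here is the step, reacting atoms labelled: `CC(=O)[C:7]#[N+:2][O-:4].CCO[C:1]#[CH:5]>>CCO[c:1]1[o:4][n:2][c:7](C(C)=O)[cH:5]1`. As drawn, from left to right, this step is a 1,3-dipolar cycloaddition of a nitrile oxide to an alkyne.

The nitrile oxide is `CC(=O)[C:7]#[N+:2][O-:4]`. Its reacting chain runs C7, N2, O4. C7 is joined to N2 by a triple bond, and N2 is joined to O4 by a single bond. N2 carries the formal plus charge, O4 the formal minus charge. C7 bears the acetyl group, so the carbonyl carbon of that group stands directly on the reacting carbon. O4 is the end of the chain and bears nothing further.

The alkyne is `[CH:5]#[C:1]OCC`. Its two reacting atoms are C1 and C5, joined by a triple bond. C1 bears the ethoxy group through its oxygen, so an ether oxygen stands directly on the reacting carbon, and that oxygen carries an ethyl group. C5 bears one hydrogen. The alkyne is terminal.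

Now the bonds. The two ends of the chain each meet one alkyne carbon. Two bonds form. C7-C5 is a new bond between the carbon with the acetyl group and the carbon with the hydrogen. O4-C1 is a new bond between the oxygen of the nitrile oxide and the carbon with the ethoxy group. No bond breaks as drawn, and every atom of both molecules ends up in the product. With the ring written in alternating bonds, C7-N2 drops to a double bond, and C5-C1 drops to a double bond as well. N2-O4 is drawn single on both sides. The formal charges on N2 and O4 are gone in the product.

The product is `CCO[c:1]1[cH:5][c:7](C(C)=O)[n:2][o:4]1`, with a five-membered ring. Going round it: C1, O4, N2, C7, C5, and back to C1. C7 still bears the acetyl group, C1 the ethoxy group, C5 its hydrogen, and N2 and O4 bear nothing outside the ring. C5 stands between the two substituted ring carbons. The methyl of the acetyl group and the ethyl of the ethoxy group take part in no bond change.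

At the saddle point the reacting atoms C7, N2, O4, C1 and C5 form a ring of five atoms.

A bond's progress is the share made of its change in Wiberg bond order from end to end of the path; the energies, electronic, in the gas phase, at B3LYP-D3(BJ)/def2-SVP, count from the complex of the two partners. The barrier comes to 7.9 kcal/mol, the reaction energy to -85.9 kcal/mol. The saddle point has C7-C5 at 2.10 Å (bond order 0.29) and O4-C1 at 3.36 Å (bond order 0.08). There the two forming bonds have come 15% of their way on the mean; in its class, 118 steps computed alike, the median is 18% and eight of ten lie between 16% and 20%: this step lies at the lower edge of that span. These steps split at their median reaction energy, -76.2 kcal/mol: the more downhill half has its saddle points at a median of 17%, the other half at 19%: in this class the bonds have come less far at the saddle points of the more downhill steps; this step is of the more downhill half. Beside two other classes computed alike, from the most downhill on, each with its median reaction energy and the median of how far the bonds have come at its saddle points: this step's class, 118 steps: -76.2 kcal/mol, 18%; a [2+2] cycloaddition of two ketenes to a 4-alkylidene beta-lactone (the diketene type), 251 steps: -30.8 kcal/mol, 33%; an electrocyclic ring opening of a cyclobutene, 210 steps: -9.5 kcal/mol, 45%.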